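Let me start where the forecaster started. It could see the structures, the bonds that change, the level, the medium and what was asked. It could see no number of the calculation. I look at the same drawing: `O=C1C[C@H:3]2[O:4][C@@H:1]12>>O=C1C[C-:3]=[O+:4][CH2:1]1`.

I read the left side. The reactant fuses a four-membered ring to a three-membered ring. The four-membered ring holds the carbonyl carbon, a methylene, C3 and C1. The small ring holds C3, O4 and C1. Both rings share C3-C1.

Now the right side. The product has one five-membered ring. Its members are the carbonyl carbon, the methylene, C3, O4 and C1. C3 bears a formal minus charge. O4 bears a formal plus charge. The former H3 now sits on C1.

I list the changes and commit to them. C3-C1 breaks. C3-H3 breaks. C1-H3 forms. C3-O4 gains double-bond character. All of this belongs to one step.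

Next comes the forecaster's line of thought. It reasoned that cleaving the shared bond would bring relief to the fused small rings. It argued that the charge-separated product would be costly. The forecaster thought the carbonyl group would stand too remote from C3 and C1 to help, but it was mistaken about C1, which is bonded directly to the carbonyl carbon. It judged that the barrier would come from the ring relief set against the price of the charge separation and of moving a hydrogen. The forecaster expected the step to run uphill, so the saddle point should look like the product and lie late. C3-C1 should be stretched open at the saddle point, and C1-H3 should already be taking shape there. The forecaster guessed a firm value for the barrier and for each of these two lengths.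

Now I turn to the calculation. Energies are given in electronic energy at ωB97M-V/def2-TZVP//B3LYP-D3(BJ)/def2-SVP in the gas phase, unless something else is named, and a barrier is counted from the minimum at the reactant end of the path.

I begin with the two ends. I write down a reaction energy of 12.6 kcal/mol in electronic energy between the minima at the two ends of the path at ωB97M-V/def2-TZVP//B3LYP-D3(BJ)/def2-SVP in the gas phase.

Then I look at the route between them. The path has a single stage. The crossing comes with a single imaginary frequency of 936i cm-1.

Now the height of the climb. On the geometries optimised at B3LYP-D3(BJ)/def2-SVP, the saddle point's and those of the minima on both sides, the barrier in electronic energy above the minimum at the reactant end of the path in the gas phase comes to 61.7 kcal/mol at B3LYP-D3(BJ)/def2-SVP, 62.1 kcal/mol at M06-2X/def2-TZVP and 60.2 kcal/mol at ωB97M-V/def2-TZVP. The blind forecast of 42.0 kcal/mol for the barrier in electronic energy above the minimum at the reactant end of the path at ωB97M-V/def2-TZVP//B3LYP-D3(BJ)/def2-SVP in the gas phase came out 18.2 kcal/mol too low.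

I go bond by bond. I take the shared bond to begin with, and the calculation has a C3-C1 distance of 1.49 Å at the reactant end of the path and a C3-C1 distance of 1.84 Å at the transition state. The forecast of 2.05 Å for C3-C1 came out 0.21 Å too long.

Then I take the new bond to hydrogen. I note a C1-H3 distance of 1.10 Å at the product end of the path and a C1-H3 distance of 1.25 Å at the transition state. The forecast of 1.35 Å for C1-H3 came out 0.10 Å too long, which counts as a hit.

The old bond to hydrogen remains. The optimised structures carry a C3-H3 distance of 1.09 Å at the reactant end of the path and a C3-H3 distance of 1.50 Å at the transition state. C1-H3 at the transition state, 1.25 Å, is shorter than C3-H3, 1.50 Å.

Distances are one account of the crossing. Now I want the electrons' account. Charges are IAO charges and bond orders are Wiberg bond orders in the IAO basis, at B3LYP-D3(BJ)/def2-SVP.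

For the three bonds in play I read C1-H3 with a bond order of 0.56 at the transition state, C3-H3 with a bond order of 0.32 and C3-C1 with a bond order of 0.41. Beside them stands C3-O4 with a bond order of 1.00. The bond order of C3-C1 at the transition state, 0.41, is larger than that of C3-H3, 0.32.

The charges come next, each atom at both places. On the moving hydrogen I find a charge of 0.15 e on H3 at the reactant end of the path and a charge of 0.16 e on H3 at the transition state. The carbon it leaves has a charge of 0.08 e on C3 at the reactant end of the path and a charge of 0.05 e on C3 at the transition state. The carbon it reaches has a charge of -0.01 e on C1 at the reactant end of the path and a charge of -0.04 e on C1 at the transition state.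

What moves in the crossing itself? C3-H3 makes up 70% of the stretching of the three forming and breaking bonds in the imaginary mode. C1-H3 makes up 28% of the stretching of the three forming and breaking bonds in the imaginary mode, and C3-C1 makes up 2% of the stretching of the three forming and breaking bonds in the imaginary mode.

One question is left: how far has each bond come? C1-H3 has made 60% of its change in bond order at the transition state, C3-H3 has made 66% of its change in bond order, and C3-C1 has made 61% of its change in bond order. On average the three forming and breaking bonds stand at 62% of their change in bond order. As for the look of the crossing, the blind forecast that the transition state would be late holds: the saddle point is late.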